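`CCC/[C:3](C)=[S+:2]/[O-:5].c1ccc([C:4]#[CH:1])nc1`

The bonds to make, C3-C1 and O5-C4, stand on this scheme: `CCC/[C:3](C)=[S+:2]/[O-:5].c1ccc([C:4]#[CH:1])nc1>>CCC[C@@:3]1(C)[S:2][O:5][C:4](c2ccccn2)=[CH:1]1`. The step drawn here, read from left to right, is a 1,3-dipolar cycloaddition of a sulfine (a thiocarbonyl oxide) to an alkyne.

The sulfine is `CCC/[C:3](C)=[S+:2]/[O-:5]`. Its carbon, C3, carries a methyl group and a propyl chain and is double-bonded to S2. S2 holds the formal plus charge and a single bond to O5, and O5 holds the formal minus charge. The partner is `[CH:1]#[C:4]c1ccccn1`, a terminal alkyne on a pyridine ring. C1 is the end carbon of the alkyne and carries a hydrogen. C4 is the inner alkyne carbon, joined to the ring carbon next to the pyridine nitrogen. The pyridine ring takes no part in the bonds that change, and no atom leaves either molecule.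

On the sulfine side, C3 is the carbon that joins the alkyne, and it bonds to the end carbon C1. At the other end of the sulfine, O5 bonds to C4, the alkyne carbon holding the pyridine ring. C3-S2 drops to a single bond. C1-C4, a triple bond in the alkyne, is a double bond in the product. S2-O5 is drawn as a single bond on both sides.

The product, `CCC[C@:3]1(C)[CH:1]=[C:4](c2ccccn2)[O:5][S:2]1`, is neutral and has a new ring of five atoms: C3, S2, O5, C4 and C1. C3 now bears the methyl group, the propyl chain, S2 and C1, and it is a stereocentre, drawn with one configuration. C1 bears its hydrogen, and C4 bears O5 and the pyridine ring.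

In this class two molecules meet at the saddle point; level, geometries and harmonic frequencies: B3LYP-D3(BJ)/def2-SVP, gas phase; both barriers count from the separated molecules. Vibrations keep half a quantum each even at absolute zero: the zero-point energy; its change on the way to the saddle point goes into the barrier. 13.1 kcal/mol in electronic energy, 13.9 kcal/mol with zero-point energy: a correction of +0.8 kcal/mol. In the 615 reactions counted for this class the median correction is +1.0 kcal/mol, four in five from +0.7 kcal/mol to +1.3 kcal/mol. For a further reaction of the class: its electronic barrier plus 1.0 kcal/mol, margin 0.3 kcal/mol: enough in at least four of five counted reactions. Here: 14.1 kcal/mol by the sum, 13.9 kcal/mol by the calculation: 0.2 kcal/mol apart, inside the margin. A basis as small as def2-SVP describes oxidised sulfur poorly. On the same geometries the more reliable ωB97M-V/def2-TZVP gives this step an electronic barrier of 23.8 kcal/mol.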